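The bond to make in `C/[N:6]=[C:9](\C1CC1)[N-:1][N+:5]#[C:2]c1ccco1>>C[n:6]1[c:9](C2CC2)[n:1][n:5][c:2]1-c1ccco1` is C2-N6, and no bond has to break. That is the drawing for the 2-furyl member, and a careful reader looks next at the neighbours of the new bond. In the reactant C2-N5 is drawn triple, C9-N6 double and N1-C9 single, and each of these ends up as a bond of the new ring. N1 and N5 carry formal charges in the reactant, and the product carries none. The product `Cn1c(-c2ccco2)nnc1C1CC1` has a five-membered ring with three nitrogens in it.

The second reaction is the same closure, starting from `C/[N:6]=[C:9](/[N-:1][N+:5]#[C:2]c1ccccc1F)C1CC1`. One thing differs: the group on C2, a 2-furyl ring in the one and a 2-fluorophenyl ring in the other. The changed group stands directly on an atom that gains a bond. The cyclopropyl group on C9 and the methyl group on N6 stay as they are.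

What has to be known, then? Does a change on C2 touch the barrier at all, and in which direction? Does the transition state look any different at the forming bond? Does the end of the step shift?

Before any number can be trusted, its terms have to be fixed: energies are given in electronic energy at ωB97M-V/def2-TZVP//B3LYP-D3(BJ)/def2-SVP in the gas phase and a barrier is counted from the minimum at the reactant end of the path, unless something else is named. For the barrier itself, from the 2-fluorophenyl member to the 2-furyl member the barrier in electronic energy above the minimum at the reactant end of the path at ωB97M-V/def2-TZVP//B3LYP-D3(BJ)/def2-SVP in the gas phase goes down by 1.3 kcal/mol, from 3.8 kcal/mol to 2.5 kcal/mol.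

A gap between barriers says nothing yet about the saddle point, which has to be examined on its own. C2-N6 is the bond drawn as forming, so that is the bond to ask about: how far has it come in each member? The yardstick needs stating: bond orders are Wiberg bond orders in the IAO basis, at B3LYP-D3(BJ)/def2-SVP. Set side by side, the share of its change in bond order that C2-N6 has made at the transition state of the 2-fluorophenyl member, 11%, and that at the transition state of the 2-furyl member, 9%, are about the same. And where on the path does the saddle point stand? The transition state is early in both members.

Then the end of the step needs a look, with the new ring closed. In the calculation, the reaction energy in electronic energy between the minima at the two ends of the path at ωB97M-V/def2-TZVP//B3LYP-D3(BJ)/def2-SVP in the gas phase for the 2-furyl member, -65.3 kcal/mol, is lower than that for the 2-fluorophenyl member, -62.5 kcal/mol.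

A sceptic still asks what becomes of the two barriers with the method that built the geometries. The 2-fluorophenyl member has a barrier for the 2-fluorophenyl member of 4.6 kcal/mol in electronic energy above the minimum at the reactant end of the path at B3LYP-D3(BJ)/def2-SVP in the gas phase. The 2-furyl member has a barrier for the 2-furyl member of 3.5 kcal/mol in electronic energy above the minimum at the reactant end of the path at B3LYP-D3(BJ)/def2-SVP in the gas phase.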